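`CC[N:5]=[N+:7]=[N-:8].COC(=O)[C:2]#[N:9]`

Two bonds to make, N5-C2 and N8-N9, read off this drawing: `CC[N:5]=[N+:7]=[N-:8].COC(=O)[C:2]#[N:9]>>CC[n:5]1[n:7][n:8][n:9][c:2]1C(=O)OC`. The step drawn here, read from left to right, is a 1,3-dipolar cycloaddition of an organic azide to a cyano group.

The left side has two molecules. Ethyl azide is a chain of three nitrogens, N5, N7 and N8, with the ethyl group on N5; N7 carries a formal plus charge and N8, the free end of the chain, a formal minus charge. The other molecule is methyl cyanoformate: its cyano group is C2 triple-bonded to N9, C2 carries the methyl ester group, and N9 is the bare end of the molecule. The right side has one molecule, a tetrazole, whose five-membered ring holds four nitrogens and one carbon. N5-C2 is a new bond that joins one end of the azide chain to the cyano carbon. N8-N9 is a new bond that joins the other end to the cyano nitrogen. No bond is lost outright in the drawing, but the formal charges on N7 and N8 are gone, and the triple bond C2-N9 has become a ring bond. The ethyl group on N5 and the methyl ester group on C2 now stand on neighbouring ring atoms.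

In this class two molecules become one; geometries, harmonic frequencies and energies are all computed at B3LYP-D3(BJ)/def2-SVP in the gas phase; for both reaction energies the reactant side's energy is taken off the product side's: a difference between the separate, relaxed molecules of the two sides; 298.15 K, every species an ideal gas at 1 atm; the entropy term means minus the temperature times the entropy of the product side less that of the reactant side, so lost entropy shows as a plus. The correction of this step is +18.0 kcal/mol: its reaction energy is -40.6 kcal/mol in electronic energy and -22.6 kcal/mol in free energy. Two molecules end as one, so free motion has turned into vibration: the entropy term alone comes to +14.9 kcal/mol; beside the entropy term stands +3.1 kcal/mol of zero-point energy and thermal enthalpy. Whatever the class, over 30,148 computed steps in which two molecules become one, the largest with 28 non-hydrogen atoms, the corrections centre on a median of +18.1 kcal/mol, with four in five between +16.0 kcal/mol and +19.8 kcal/mol; for a similar step of a class not counted here the rule by the count of molecules says: add 18.1 kcal/mol to its electronic reaction energy; margin 2.1 kcal/mol. The margin is too narrow for some kinds of joining, though, whose correction is only about 15 kcal/mol. Within the class, over 31 counted steps, the correction has its median at +17.5 kcal/mol; +16.9 kcal/mol to +18.2 kcal/mol holds four of five; this step lies inside that range. The class's own rule puts the reaction energy in free energy of a further step of the class at its electronic reaction energy plus 17.5 kcal/mol, margin 0.7 kcal/mol, that range's farthest reach from its median, which covers at least four in five of the counted steps; what the margin covers is the correction's spread, not the error of a reaction energy. Worked on this step, the rule by the count of molecules gives -22.5 kcal/mol; the calculation has -22.6 kcal/mol; the two lie 0.1 kcal/mol apart, inside the count's margin of 2.1 kcal/mol. With the class's median instead, -40.6 kcal/mol plus 17.5 kcal/mol makes -23.1 kcal/mol, 0.5 kcal/mol away from the computed -22.6 kcal/mol, inside the class's margin of 0.7 kcal/mol; of the two the rule by the count of molecules lands nearer.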